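The forecaster could see the drawn structures, the bonds that change, the level, the medium and the question asked. It could see no number of the calculation. I start where it started, with the step as drawn: `Br/[C:2](=[CH:5]\CCCC[CH:8]=[CH2:9])[CH:7]=[CH2:1]>>Br[C:2]1=[CH:7][CH2:1][CH2:9][C@@H:8]2CCCC[C@H:5]21`.

As drawn, from left to right, this step is an intramolecular Diels-Alder reaction.

I read the drawing before anything else. C1, C7, C2 and C5 make up the conjugated diene, and the bromine sits on C2. C5 carries a chain of four methylene groups, and that chain ends at C8. C8 is doubly bonded to the terminal carbon C9. Two bonds form, C5-C8 and C1-C9. C2-C7 rises to a double bond. C5-C2 drops to a single bond, and C7-C1 does the same. C8-C9 also drops to a single bond. The bromine stays where it is. The product has two six-membered rings that share one bond. I commit to that reading. The transition state in question is the trans one, with a trans ring fusion at C5-C8.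

Now the forecast. The forecaster judged that neither partner was electronically activated. It expected the barrier of a plain thermal reaction, lowered somewhat because the tether kept the partners near each other. The fold of the tether should add some cost, from a stretched chain and eclipsing along the methylene groups. The forecaster reasoned that C1-C9 joined two unsubstituted ends, and that these should approach easily. It expected C5-C8 to stay the longer bond because both of its carbons bore the tether. The forecaster concluded that the transition state would be central.

I turn to the calculation. From here on, the setting, unless another is named: electronic energy, ωB97M-V/def2-TZVP//B3LYP-D3(BJ)/def2-SVP, the gas phase, with a barrier measured from the reactant at its lowest located minimum. The path runs in one stage. How high is the one climb? The calculation gives a 25.1 kcal/mol barrier in electronic energy above the reactant at its lowest located minimum at ωB97M-V/def2-TZVP//B3LYP-D3(BJ)/def2-SVP in the gas phase. The blind forecast of 26.0 kcal/mol for the barrier in electronic energy above the reactant at its lowest located minimum at ωB97M-V/def2-TZVP//B3LYP-D3(BJ)/def2-SVP in the gas phase was 0.9 kcal/mol too high, which counts as a hit. For the step from end to end I note a reaction energy that comes to -44.5 kcal/mol in electronic energy between the reactant and the product, each at its lowest located minimum at ωB97M-V/def2-TZVP//B3LYP-D3(BJ)/def2-SVP in the gas phase.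

Next I go to the geometry of the saddle point. Take the bond between the two tether carbons. The optimised structure has a C5-C8 distance of 2.31 Å at the transition state. The forecast of 2.32 Å for C5-C8 was 0.01 Å too long, which counts as a hit. For scale, I set beside it a C5-C8 distance of 1.56 Å at the product end of the path.

Then the bond between the two open ends. Here I find a C1-C9 distance of 2.24 Å at the transition state. The forecast of 2.18 Å for C1-C9 was 0.06 Å too short, which counts as a hit. Its scale is a C1-C9 distance of 1.54 Å at the product end of the path. I put the pair side by side: C1-C9 at the transition state, 2.24 Å, is shorter than C5-C8, 2.31 Å.

I want a second measure now. For the terms I use, the bond orders are of Wiberg's kind, in the IAO basis and the charges are IAO charges, at B3LYP-D3(BJ)/def2-SVP. The bond order of C5-C8 at the transition state, 0.31, and that of C1-C9, 0.36, are about the same. The diene's own bonds come next, with C2-C7 with a bond order of 1.34 at the transition state and C5-C2 with a bond order of 1.50. The remaining pair shows C7-C1 with a bond order of 1.53 and C8-C9 with a bond order of 1.55.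

What do the reacting carbons carry? At one end of the new bond I compare a charge of -0.28 e on C1 at the reactant end of the path with a charge of -0.25 e on C1 at the transition state. Its partner goes from a charge of -0.30 e on C9 at the reactant end of the path to a charge of -0.28 e on C9 at the transition state. At the other new bond I read a charge of -0.12 e on C5 at the reactant end of the path and a charge of -0.12 e on C5 at the transition state. Its partner has a charge of -0.11 e on C8 at the reactant end of the path and a charge of -0.13 e on C8 at the transition state.

How far along is the saddle point? C5-C8 stands at 32% of its change in bond order. C1-C9 stands at 36% of its change in bond order. C1-C9 and C5-C8 are about equally far along at the transition state. The two forming bonds have made 34% of their change in bond order on average at the transition state. The blind forecast that the transition state would be central does not hold: this is an early transition state.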